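`[CH2:7]=[N+:5]=[N-:6].c1coc([C:8]#[CH:9])n1>>c1coc([C:8]2=[CH:9][CH2:7][N:5]=[N:6]2)n1`

`[CH2:7]=[N+:5]=[N-:6].CC(=O)c1ccc([C:8]#[CH:9])cc1>>CC(=O)c1ccc([C:8]2=[CH:9][CH2:7][N:5]=[N:6]2)cc1`

One class holds both reactions shown: taken from left to right as drawn, either one is a 1,3-dipolar cycloaddition of a diazo compound to an alkyne.

Same in both reactions: the left-hand side pairs the diazo compound, with its chain C7, N5, N6, with a terminal alkyne C8, C9, and C9 carries the hydrogen. The right-hand side of each is one molecule, a ring of five atoms running C8, C9, C7, N5, N6, neutral as drawn, with the formal charges on N5 and N6 gone. Two bonds form, in both members alike: C7-C9 and N6-C8. No bond is lost outright. C7-N5 drops to a single bond, and C9-C8 goes from triple to double. The one thing that changes between the members is the group on C8. In the oxazol-2-yl member it is a five-membered ring with one oxygen and one nitrogen, joined to C8 through the ring carbon that stands between those two atoms. In the 4-acetylphenyl member it is a benzene ring joined to C8, with the acetyl group further off, on the ring carbon opposite that link. On the left C8 is an alkyne carbon, on the right a ring carbon; either way the group sits right on an atom whose bonds change.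

The same structures, those optimised at B3LYP-D3(BJ)/def2-SVP, are used at both levels; reaction energies are ranked with their signs, the more negative being the lower, and not ranked at 1.0 kcal/mol or less apart; neither the kind of energy nor the medium changes: each number is an electronic reaction energy in the gas phase; right-hand side less left-hand side, taken between the separate, relaxed molecules of the two sides: that is either member's reaction energy. Taken at M06-2X/def2-TZVP, the reaction energy is -55.7 kcal/mol in the oxazol-2-yl member's case and -53.8 kcal/mol in the 4-acetylphenyl member's; the two differ by 1.9 kcal/mol, with the oxazol-2-yl member the lower. The oxazol-2-yl member's reaction energy at ωB97M-V/def2-TZVP amounts to -59.9 kcal/mol, the 4-acetylphenyl member's to -58.1 kcal/mol; the two differ by 1.8 kcal/mol, with the oxazol-2-yl member the lower. Subtracting the oxazol-2-yl member's reaction energy from the 4-acetylphenyl member's gives the energy of a formal exchange: the 4-acetylphenyl member's reaction forwards, the oxazol-2-yl member's backwards. As the level changes, the oxazol-2-yl member's reaction energy shifts by -4.2 kcal/mol, the 4-acetylphenyl member's by -4.3 kcal/mol; the difference between the two changes by 0.1 kcal/mol, from +1.9 kcal/mol to +1.8 kcal/mol. For this class the count runs over 566 pairs, which draw on 491 reactions: 0.4 kcal/mol is the median size of a difference's change, 5.2 kcal/mol that of a reaction energy's shift; in eight pairs out of ten the change is 0.7 kcal/mol or less; of 446 pairs with a lower member at M06-2X/def2-TZVP, that member is still the lower at ωB97M-V/def2-TZVP in 436, the other one in none, and the call is too close in 10; this pair was itself counted for the class. Looking ahead to the next pair of this class, the difference at ωB97M-V/def2-TZVP can be put equal to the one at M06-2X/def2-TZVP, a rule that is off by 0.7 kcal/mol or less eight times out of ten; of the 446 ranked pairs the ranking survives in 436; one reaction energy alone shifts by 5.2 kcal/mol in the median, at least double the 0.4 kcal/mol of a difference; whether either level is right in itself, these counts do not say. Held against that rule, this pair's difference changes by 0.1 kcal/mol, within the rule's 0.7 kcal/mol; at M06-2X/def2-TZVP as at ωB97M-V/def2-TZVP, the lower reaction energy belongs to the oxazol-2-yl member.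

How often such an estimate holds was counted on some computed cases of the class; for further cases it may hold less often.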